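`N#CC[C:9]#[N+:5][S-:3].C[C:7](C)=[CH:1]CC#N>>C[C:7]1(C)[C:9](CC#N)=[N:5][S:3][C@H:1]1CC#N`

`N#CC[C:9]#[N+:5][S-:3].C[C:7](C)=[CH:1]C=O>>C[C:7]1(C)[C:9](CC#N)=[N:5][S:3][C@H:1]1C=O`

Read from left to right, both reactions drawn here are of one class: each is a 1,3-dipolar cycloaddition of a nitrile sulfide to an alkene.

The single change between the two structures lies on C1 of the alkene: the cyanomethyl member carries a cyanomethyl group there, the formyl member a formyl group. The partner in both members is one nitrile sulfide, a chain of C9, N5 and S3, drawn with a triple bond C9-N5, a positive charge on N5 and a negative charge on S3. C9 bears a cyanomethyl group of its own, and this group is the same in both members. The alkene has a double bond C7-C1; C7 bears two methyl groups, and C1 bears one hydrogen beside the group that varies. Two bonds form in each reaction: C9-C7 and S3-C1. No bond breaks outright. C7-C1 drops to a single bond, and C9-N5, triple in the nitrile sulfide, is drawn double in the product. The varied group therefore sits directly on C1, an atom that gains a bond. Each product is a five-membered ring of three carbons, one nitrogen and one sulfur, and the varied group stands on the ring carbon bonded to sulfur.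

The barriers are told in electronic energy, all of them at B3LYP-D3(BJ)/def2-SVP; the energies in both media rest on the geometries optimised in the gas phase; a barrier means, for both members, the height above the separated molecules; a gap is called only where it is larger than 1.0 kcal/mol.

In the gas phase, the cyanomethyl member has a barrier of 2.3 kcal/mol and the formyl member one of 2.6 kcal/mol; at 0.3 kcal/mol apart the two are too close to call.

The cyanomethyl member's barrier stands at 8.0 kcal/mol and the formyl member's at 6.8 kcal/mol in a conductor-like polarizable continuum model of acetonitrile, a gap of 1.2 kcal/mol with the formyl member as the lower.

Going from the gas phase to the conductor-like model of acetonitrile, the barrier of the cyanomethyl member moves by +5.7 kcal/mol, that of the formyl member by +4.2 kcal/mol; the gap between the two, counted as the formyl member's barrier less the cyanomethyl member's, changes from +0.3 kcal/mol to -1.2 kcal/mol, by 1.5 kcal/mol.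

Among 522 counted pairs that 364 reactions of the class form, 2.9 kcal/mol is the median size of a barrier's move and 0.6 kcal/mol that of a gap's; eight of ten gaps move by 1.2 kcal/mol or less; the order that is called in the gas phase, in 284 pairs, stands in the conductor-like model of acetonitrile in 235, is turned round in 1 and is too close to call in 48; this pair is among those counted.

For a further pair of this class, the gap in the gas phase carries over to the conductor-like model of acetonitrile as it is, within 1.2 kcal/mol in eight cases of ten; the barriers themselves move at least twice as far: 2.9 kcal/mol in the median against 0.6 kcal/mol; the 1.2 kcal/mol comes from the spread of the gaps' moves and holds nothing of the error of the continuum model.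

With 1.5 kcal/mol, the move of this pair's gap lies beyond the 1.2 kcal/mol that eight of ten keep; too close to call in the gas phase, the pair's order is called in the conductor-like model of acetonitrile: the formyl member has the lower barrier.

How often such an estimate holds was counted on some computed cases of the class; for further cases it may hold less often.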